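Two reactions as drawn: `CCC(CC)[S@@H+:8][SiH2-:3]>>CCC(CC)[S:8][SiH3:3]` and `COCC(COC)[S@@H+:8][SiH2-:3]>>COCC(COC)[S:8][SiH3:3]`. The two reactions shown share their class: either one, taken from left to right as drawn, is a shift of a hydrogen from sulfur to silicon in the Lewis adduct of a silylene with a single thiol molecule, the second half of the insertion into the S-H bond, computed in the gas phase.

The single change between the two structures lies in the two arms on the carbon bound to sulfur: the ethyl member has two ethyl groups there, and the methoxymethyl member has two methoxymethyl groups. On the left-hand side of each reaction stands an adduct in which S8 bears a formal positive charge and holds H8, while Si3, bonded to S8, bears a formal negative charge and two hydrogens of its own. On the right-hand side stands a neutral molecule in which S8 carries no hydrogen and Si3 holds three hydrogens, the former H8 among them. In both members the new bond is Si3-H8, and S8-H8 is lost. The changed group sits on neither S8 nor Si3: on both sides of each reaction, the carbon bearing it is next to S8, which places the group two bonds from S8 and three from Si3.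

The same structures, optimised at B3LYP-D3(BJ)/def2-SVP, are used for both kinds of energy, and the harmonic frequencies come from that level; only the kind of energy changes; level and medium stay B3LYP-D3(BJ)/def2-SVP and the gas phase; one definition serves both members: right-hand side less left-hand side, taken between the reactant and the product, each at its lowest located minimum; which member has the lower, that is the more negative, reaction energy is said only for differences above 1.0 kcal/mol; the zero-point-corrected energy of a molecule is its electronic energy together with what its harmonic vibrations hold at absolute zero. The reaction energies in electronic energy are -42.8 kcal/mol (the ethyl member) and -44.0 kcal/mol (the methoxymethyl member); the methoxymethyl member's reaction energy is the lower of the two, by 1.2 kcal/mol. Taken in the zero-point-corrected energy, the reaction energy is -42.0 kcal/mol in the ethyl member's case and -42.8 kcal/mol in the methoxymethyl member's; the two differ by 0.8 kcal/mol: too close to call. Subtracting the ethyl member's reaction energy from the methoxymethyl member's gives the energy of a formal exchange: the methoxymethyl member's reaction forwards, the ethyl member's backwards. Between electronic energy and the zero-point-corrected energy the shifts in reaction energy are +0.8 kcal/mol for the ethyl member, +1.2 kcal/mol for the methoxymethyl member; the difference was -1.2 kcal/mol and becomes -0.8 kcal/mol: a change of 0.4 kcal/mol. In this class, where 123 pairs of 117 reactions are counted, a pair's difference changes by a median of 0.1 kcal/mol, against 0.8 kcal/mol for a reaction energy alone, both as sizes; in eight pairs out of ten the change is 0.2 kcal/mol or less; a lower member is named in electronic energy in 60 pairs; in the zero-point-corrected energy that member stays lower in 54, gives way in none, and the call is too close in 6; the pairs counted for the class include this pair. For a pair of the class that was not counted, the difference in electronic energy is kept as the estimate in the zero-point-corrected energy, with 0.2 kcal/mol either way covering eight cases out of ten; in 54 of the 60 ranked pairs the lower member stays the same; one reaction energy alone shifts by 0.8 kcal/mol in the median, at least double the 0.1 kcal/mol of a difference; the accuracy of the harmonic treatment is not what these counts test. In this pair the difference changes by 0.4 kcal/mol, outside the rule's 0.2 kcal/mol; in electronic energy the lower reaction energy belongs to the methoxymethyl member; in the zero-point-corrected energy the call is too close.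

How often such an estimate holds was counted on some computed cases of the class; for further cases it may hold less often.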